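`C1CC1[C@:1]([CH:3]=[O:2])([O-:9])[CH:7]1CC1`

Look at C1 in the reactant, everyone. It carries four groups: O9 with the negative charge, the aldehyde carbon C3, and two cyclopropyl rings, one of them attached through its ring carbon C7. Next door, C3 holds one hydrogen and a double bond to O2. Here is the whole step: `C1CC1[C@:1]([CH:3]=[O:2])([O-:9])[CH:7]1CC1>>C1CC1[C:1]([C@@H:3]([O-:2])[CH:7]1CC1)=[O:9]`. The step drawn here, read from left to right, is an alpha-ketol rearrangement of an alkoxide, a carbon group passing from the carbinol carbon to the carbonyl carbon.

What has to change? Read the two sides against each other. C7 ends up on C3, so the C1-C7 bond breaks and the C7-C3 bond forms. The O9-C1 bond rises to a double bond, and the C3-O2 bond drops to a single bond. The negative charge, drawn on O9 on the left, stands on O2 on the right. Both cyclopropyl rings are drawn whole on each side.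

What is still open? How high is the saddle point? Does the answer change with the method? What does a continuum do to it? And where does the path end?

We start by fixing what the word barrier refers to. The setting, unless another is named: electronic energy, ωB97M-V/def2-TZVP//B3LYP-D3(BJ)/ma-def2-SVP (with p functions on hydrogen), a conductor-like polarizable continuum model of water; a barrier is measured from the reactant at its lowest located minimum; the geometries were optimised in that medium too. For this step the calculation gives a barrier of 20.6 kcal/mol above the reactant at its lowest located minimum, in electronic energy at ωB97M-V/def2-TZVP//B3LYP-D3(BJ)/ma-def2-SVP (with p functions on hydrogen) in a conductor-like polarizable continuum model of water.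

Is that the one number you can quote for this saddle point? You can quote several, all correct, so take the same structures through other methods. With the saddle point and the minima on both sides kept as optimised at B3LYP-D3(BJ)/ma-def2-SVP (with p functions on hydrogen), the barrier in electronic energy above the reactant at its lowest located minimum in a conductor-like polarizable continuum model of water comes to 17.9 kcal/mol at B3LYP-D3(BJ)/ma-def2-SVP (with p functions on hydrogen), 17.5 kcal/mol at B3LYP-D3(BJ)/def2-TZVP, 18.0 kcal/mol at PBE0-D3(BJ)/def2-TZVP and 20.6 kcal/mol at ωB97M-V/def2-TZVP.

Now the continuum, with the gas phase as the reference. Going from the gas phase to a conductor-like polarizable continuum model of dichloromethane at B3LYP-D3(BJ)/ma-def2-SVP (with p functions on hydrogen), both on the geometries optimised in a conductor-like polarizable continuum model of water, in electronic energy, raises the barrier, counted from the reactant at its lowest located minimum, by 1.4 kcal/mol. Next comes the second continuum: going from the gas phase to a conductor-like polarizable continuum model of acetonitrile at B3LYP-D3(BJ)/ma-def2-SVP (with p functions on hydrogen), both on the geometries optimised in a conductor-like polarizable continuum model of water, in electronic energy, raises the barrier, counted from the reactant at its lowest located minimum, by 1.6 kcal/mol. And the third: going from the gas phase to a conductor-like polarizable continuum model of water at B3LYP-D3(BJ)/ma-def2-SVP (with p functions on hydrogen), both on the geometries optimised in a conductor-like polarizable continuum model of water, in electronic energy, raises the barrier, counted from the reactant at its lowest located minimum, by 1.7 kcal/mol.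

Where does the step lead? The path shows a reaction energy of -6.7 kcal/mol between the minima at the two ends of the path, in electronic energy at B3LYP-D3(BJ)/ma-def2-SVP (with p functions on hydrogen) in a conductor-like polarizable continuum model of water. The step has a reaction energy of -4.6 kcal/mol between the minima at the two ends of the path, in electronic energy at ωB97M-V/def2-TZVP//B3LYP-D3(BJ)/ma-def2-SVP (with p functions on hydrogen) in a conductor-like polarizable continuum model of water.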